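Let me start with what is drawn. Here is the methyl member as a whole: `C/[N:1]=[N+:4](\C)[N-:2]C(=O)C(F)(F)F.C/[CH:6]=[CH:7]/C>>C[N:1]1[N:4](C)[N:2](C(=O)C(F)(F)F)[C@H:7](C)[C@H:6]1C`. The dipole is `C/[N:1]=[N+:4](\C)[N-:2]C(=O)C(F)(F)F`. N1 bears a methyl group. N4, the middle nitrogen, bears a methyl group and the formal positive charge. N2 bears the formal negative charge and the trifluoroacetyl group. On the alkene, C6 bears a methyl group and C7 bears the group that varies. I will keep those labels for all four members.

Which bonds change? Two bonds form: N1-C6 and N2-C7. C6-C7 drops to a single bond, and so does N1-N4. The reacting atoms form a ring of five atoms at the transition state. That much is shared.

Now the alkenes. The methyl member uses `C/[CH:6]=[CH:7]/C`. The cyanomethyl member uses `C/[CH:6]=[CH:7]/CC#N`. The trifluoromethoxy member uses `C/[CH:6]=[CH:7]/OC(F)(F)F`. The methoxy member uses `C/[CH:6]=[CH:7]/OC`. The dipole stays the same throughout, and so does the methyl group on C6. Only the group on C7 changes, and it sits directly on a reacting atom.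

I sort the members by the atom bound to C7. Carbon stands there in the methyl and cyanomethyl members. In the cyanomethyl member, the cyano group sits one carbon away from C7. Oxygen stands there in the trifluoromethoxy and methoxy members. Beyond that oxygen, the trifluoromethoxy member has a carbon with three fluorines, and the methoxy member has a methyl group. So I have two pairs.

What would one guess from this alone? The forecaster reasoned that the trifluoroacetyl group would drain charge from N2 and leave the dipole electron-poor. It reasoned that a donor on C7 would make C6 the nucleophilic carbon and that N1 would be the electrophilic end. The forecaster expected that a partner donating density into the alkene would meet this dipole most easily. The methoxy group should be the strongest donor, so the methoxy member should have the lowest barrier. The forecaster thought that the trifluoromethyl on the oxygen would pull back lone-pair availability and that the trifluoromethoxy member would come second. The methyl member, with only mild donation, should come third. The forecaster expected that the cyanomethyl member would have the highest barrier, with its cyano group withdrawing inductively and offering no conjugation.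

Time for numbers. What follows is electronic energy at ωB97M-V/def2-TZVP on geometries from B3LYP-D3(BJ)/def2-SVP in the gas phase, with each barrier counted from the separated molecules, wherever nothing else is named.

On to the barriers. The blind forecast that the barriers would rise in the order the methoxy member, the trifluoromethoxy member, the methyl member and the cyanomethyl member does not hold: in rising order of the barrier in electronic energy above the separated molecules at ωB97M-V/def2-TZVP//B3LYP-D3(BJ)/def2-SVP in the gas phase: the methoxy member, 6.8 kcal/mol; the cyanomethyl member, 9.0 kcal/mol, and the trifluoromethoxy member, 9.0 kcal/mol, about the same; the methyl member, 11.3 kcal/mol. The calculation spans a range of 4.5 kcal/mol between the lowest and the highest value of the barrier in electronic energy above the separated molecules at ωB97M-V/def2-TZVP//B3LYP-D3(BJ)/def2-SVP in the gas phase in the series.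

What changes along with those barriers? I will take one quantity at a time. The charges come first. Bond orders are Wiberg bond orders in the IAO basis and charges are IAO charges, at B3LYP-D3(BJ)/def2-SVP. I start at C7, the atom that bears the varied group. In the calculation, in rising order of the charge on C7 at the transition state: the cyanomethyl member, -0.10 e, and the methyl member, -0.09 e, about the same; the trifluoromethoxy member, 0.06 e; the methoxy member, 0.09 e.

Does the charge on C7 go along with the barrier here?

Among the four members, in every pair that differs in both, the lower barrier in electronic energy above the separated molecules at ωB97M-V/def2-TZVP//B3LYP-D3(BJ)/def2-SVP in the gas phase goes with the more positive charge on C7 at the transition state; in one further pair the barrier differs though that charge does not.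

I turn to the N1-C6 distance at each transition state. For the two carbon-bound groups I read N1-C6 measuring 2.09 Å at the transition state of the methyl member and N1-C6 measuring 2.03 Å at the transition state of the cyanomethyl member. For the two oxygen-bound groups I read N1-C6 measuring 2.06 Å at the transition state of the trifluoromethoxy member and N1-C6 measuring 2.05 Å at the transition state of the methoxy member.

How far have the two new bonds come in each member? I go through them one at a time. N1-C6 has made 40% of its change in bond order at the transition state of the methyl member, and N2-C7 has made 35% of its change in bond order. Same two bonds, one member on: N1-C6 has made 46% of its change in bond order at the transition state of the cyanomethyl member, and N2-C7 has made 39% of its change in bond order. Now the oxygen-bound pair. N1-C6 has made 42% of its change in bond order at the transition state of the trifluoromethoxy member, and N2-C7 has made 34% of its change in bond order. Then the other one: N1-C6 has made 42% of its change in bond order at the transition state of the methoxy member, and N2-C7 has made 29% of its change in bond order.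

Where does each transition state sit on its path? The transition state of the methyl member is early, and the transition state of the cyanomethyl member is central. For the oxygen-bound pair, the transition state of the trifluoromethoxy member is early, and the transition state of the methoxy member is early.

One quantity remains, and I commit to it now. From the calculation, in rising order of the reaction energy in electronic energy between the separate, relaxed molecules of the two sides at ωB97M-V/def2-TZVP//B3LYP-D3(BJ)/def2-SVP in the gas phase: the cyanomethyl member, -49.7 kcal/mol; the methoxy member, -47.6 kcal/mol; the trifluoromethoxy member, -46.5 kcal/mol, and the methyl member, -46.0 kcal/mol, about the same.

Does the reaction energy go along with the barrier here?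

Among the four members, in three of the four pairs that differ in both, the lower barrier in electronic energy above the separated molecules at ωB97M-V/def2-TZVP//B3LYP-D3(BJ)/def2-SVP in the gas phase goes with the lower reaction energy between the separate, relaxed molecules of the two sides, in the other one with the higher; in one further pair the barrier differs though the reaction energy does not.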